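Take a look at the two dienes, `C[C:3]1=[CH:9][CH:4]=[CH:8]C1` and `COC(=O)[C:3]1=[CH:9][CH:4]=[CH:8]C1`, and at their common partner, the aldehyde `[O:2]=[CH:1]C(F)(F)F`. Each diene is a five-membered carbon ring, with double bonds C9-C3 and C8-C4 and a methylene carbon joining C3 to C8. What sits on the reacting atoms? On C3 you find a methyl group in one member and a methoxycarbonyl group in the other. C8 carries a hydrogen, and the carbonyl carbon C1 bears the trifluoromethyl group. So the change stands right on an atom that gains a bond. C3 takes O2 and C8 takes C1, so two bonds form, C3-O2 and C8-C1. C1-O2 drops to a single bond, C9-C3 drops to a single bond, C8-C4 drops to a single bond, and C4-C9 rises to a double bond.

What could you say from these drawings alone? The forecaster reasoned that the diene would supply electrons and the aldehyde would accept them. It reasoned that a methyl group on C3 would push electron density into the diene. The ester group should do the opposite and withdraw electrons from the diene. The forecaster argued that this would leave a poorer donor toward an aldehyde already short of electrons. The forecaster expected the methyl member to have the lower barrier and guessed a size for the gap.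

Unless something else is named, an energy here is an electronic energy at ωB97M-V/def2-TZVP on geometries from B3LYP-D3(BJ)/def2-SVP in the gas phase, and a barrier is counted from the separated molecules. The direction first: the blind forecast that the methyl member would have the lower barrier holds: the barrier in electronic energy above the separated molecules at ωB97M-V/def2-TZVP//B3LYP-D3(BJ)/def2-SVP in the gas phase for the methoxycarbonyl member, 15.5 kcal/mol, is higher than that for the methyl member, 8.6 kcal/mol. The blind forecast of 3.0 kcal/mol for the gap by which the methyl member would lie below the other, both barriers taken in electronic energy above the separated molecules at ωB97M-V/def2-TZVP//B3LYP-D3(BJ)/def2-SVP in the gas phase, came out 3.9 kcal/mol too small. From the methyl member to the methoxycarbonyl member, then, the barrier in electronic energy above the separated molecules at ωB97M-V/def2-TZVP//B3LYP-D3(BJ)/def2-SVP in the gas phase of the methoxycarbonyl member lies 6.9 kcal/mol above that of the methyl member.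

Now you turn to the transition states. In each member the reacting atoms form a ring of six atoms and the transition state is exo; that of the methoxycarbonyl member is also s-cis. The group stands on C3, and C3-O2 is the bond that forms there. Its partner is C8-C1, at the other end of the diene. How do these two bonds compare inside each member? By bond order is meant the Wiberg bond order in the IAO basis, at B3LYP-D3(BJ)/def2-SVP. C8-C1 is further along than C3-O2 at the transition state of the methyl member. Now the ester: at the transition state of the methoxycarbonyl member, C3-O2 is less advanced than C8-C1.

And across the two members, how far has each bond come, and how evenly do the two change? The two members are about the same in the mean share of their change in bond order that the two forming bonds have made, the share of its change in bond order that C8-C1 has made, the share of its change in bond order that C3-O2 has made and the synchronicity, all at the transition state.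

Where does each step end? The reaction energy in electronic energy between the separate, relaxed molecules of the two sides at ωB97M-V/def2-TZVP//B3LYP-D3(BJ)/def2-SVP in the gas phase for the methoxycarbonyl member, -15.5 kcal/mol, is higher than that for the methyl member, -23.3 kcal/mol.

And the two barriers at the level used for the geometries? The barrier in electronic energy above the separated molecules at B3LYP-D3(BJ)/def2-SVP in the gas phase for the methoxycarbonyl member, 11.0 kcal/mol, is higher than that for the methyl member, 4.1 kcal/mol.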